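Start with the two reactants as drawn, `CO[C:8]1=[CH:6][CH:4]=[CH:5][C@@H:1]1[SiH3:9]` and `FC(F)(F)c1cccc([C:8]2=[CH:6][CH:4]=[CH:5][C@@H:1]2[SiH3:9])c1`. Each is a five-membered carbon ring bearing a silyl group. Round the ring the atoms run C1, C8, C6, C4, C5. Silicon sits on C1, and the neighbouring carbon C8 carries the group that varies: methoxy in one reactant, 3-(trifluoromethyl)phenyl in the other. The step is a walk of silicon from one ring carbon to the next, written out for the methoxy case as `CO[C:8]1=[CH:6][CH:4]=[CH:5][C@@H:1]1[SiH3:9]>>CO[C@@:8]1([SiH3:9])[CH:6]=[CH:4][CH:5]=[CH:1]1`. Si9-C8 forms and Si9-C1 breaks. C1-C5 and C6-C4 rise to double bonds, and C8-C6 and C4-C5 drop to single bonds. The varied group therefore stands directly on the atom that receives the silicon, and in the product C8 carries both.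

The forecaster pictured a transition state with silicon bridging C1 and C8. It thought the ring would be slightly electron rich there. The forecaster reasoned that a methoxy group on C8 would push still more density into that ring. It reasoned that the methoxy group would lose its conjugation as C8 turned toward tetrahedral. The forecaster expected the 3-(trifluoromethyl)phenyl group to work the opposite way. It reasoned that this electron-poor ring would accept density from the carbon framework. It thought the aryl ring would also tolerate the change at C8 better. The forecaster concluded that the 3-(trifluoromethyl)phenyl member would have the lower barrier, and the forecaster guessed a size for the gap.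

The level is ωB97M-V/def2-TZVP//B3LYP-D3(BJ)/def2-SVP in the gas phase and the energies are given in electronic energy, unless something else is named; a barrier is counted from the reactant at its lowest located minimum. As for the order of the two barriers, the blind forecast that the 3-(trifluoromethyl)phenyl member would have the lower barrier holds: the barrier in electronic energy above the reactant at its lowest located minimum at ωB97M-V/def2-TZVP//B3LYP-D3(BJ)/def2-SVP in the gas phase for the 3-(trifluoromethyl)phenyl member, 14.6 kcal/mol, is lower than that for the methoxy member, 19.3 kcal/mol. The blind forecast of 4.0 kcal/mol for the gap by which the 3-(trifluoromethyl)phenyl member would lie below the other, both barriers taken in electronic energy above the reactant at its lowest located minimum at ωB97M-V/def2-TZVP//B3LYP-D3(BJ)/def2-SVP in the gas phase, came out 0.7 kcal/mol too small, which counts as a hit. In the calculation, going from the methoxy group on C8 to the 3-(trifluoromethyl)phenyl group, the barrier in electronic energy above the reactant at its lowest located minimum at ωB97M-V/def2-TZVP//B3LYP-D3(BJ)/def2-SVP in the gas phase of the 3-(trifluoromethyl)phenyl member lies 4.7 kcal/mol below that of the methoxy member.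

Now the two transition states, starting with the carbon that carries the group. By bond order is meant the Wiberg bond order in the IAO basis, by charge the IAO charge, at B3LYP-D3(BJ)/def2-SVP. At C8 the two members part company: the charge on C8 at the transition state of the 3-(trifluoromethyl)phenyl member, -0.10 e, is more negative than that at the transition state of the methoxy member, 0.09 e. Then come the two bonds at silicon, Si9-C8 and Si9-C1, taken as a pair: the mean share of their change in bond order that the two forming and breaking bonds have made at the transition state of the 3-(trifluoromethyl)phenyl member, 54%, is smaller than that at the transition state of the methoxy member, 60%. As to the place of each transition state along the path, the transition state of the methoxy member is late, and the transition state of the 3-(trifluoromethyl)phenyl member is central. The two members are about the same in the charge on Si9, the charge on C1 and the synchronicity, all at the transition state.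

At the product end of the step, the reaction energy in electronic energy between the separate, relaxed molecules of the two sides at ωB97M-V/def2-TZVP//B3LYP-D3(BJ)/def2-SVP in the gas phase for the methoxy member, 14.1 kcal/mol, is higher than that for the 3-(trifluoromethyl)phenyl member, 5.5 kcal/mol. On the geometry's own footing, the barrier in electronic energy above the reactant at its lowest located minimum at B3LYP-D3(BJ)/def2-SVP in the gas phase for the methoxy member, 20.9 kcal/mol, is higher than that for the 3-(trifluoromethyl)phenyl member, 17.3 kcal/mol.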